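`O=S(=O)(c1ccccc1)[CH:9]=[N+:3]=[N-:7].FC(F)[C:8]#[CH:1]`

Let us start with what stays the same in both reactions. The alkyne is `[CH:1]#[C:8]C(F)F` each time, with a difluoromethyl group on C8 and a hydrogen on C1, and each time it meets a diazo unit made of C9, N3 and N7. On the board we write the phenylsulfonyl case, `O=S(=O)(c1ccccc1)[CH:9]=[N+:3]=[N-:7].FC(F)[C:8]#[CH:1]>>O=S(=O)(c1ccccc1)[C@H:9]1[N:3]=[N:7][C:8](C(F)F)=[CH:1]1`, and beside it the phenyl case, `c1ccc([CH:9]=[N+:3]=[N-:7])cc1.FC(F)[C:8]#[CH:1]>>FC(F)[C:8]1=[CH:1][C@@H:9](c2ccccc2)[N:3]=[N:7]1`. In both, C9-C1 and N7-C8 form and a ring of five atoms closes. C9-N3 drops to a single bond, and C1-C8 goes from the triple bond of the alkyne to the double bond of the ring.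

One thing differs: the group on C9. The two diazo molecules are `[N-:7]=[N+:3]=[CH:9]S(=O)(=O)c1ccccc1` and `[N-:7]=[N+:3]=[CH:9]c1ccccc1`. Phenylsulfonyl and phenyl each stand directly on a reacting atom, at one end of the new bond C9-C1, and N7-C8 closes at the other end of the diazo unit.

What do we want to know? How high is the barrier with each group? Does the bond at the substituted carbon come along differently from the bond at the other end? Where does each reaction finish?

We begin with the energies, where energies are given in electronic energy at ωB97M-V/def2-TZVP//B3LYP-D3(BJ)/def2-SVP in the gas phase, unless something else is named, and a barrier is counted from the separated molecules. Now the change itself: going from the phenyl member to the phenylsulfonyl member raises the barrier in electronic energy above the separated molecules at ωB97M-V/def2-TZVP//B3LYP-D3(BJ)/def2-SVP in the gas phase by 1.9 kcal/mol, from 12.4 kcal/mol to 14.3 kcal/mol.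

Next we put the two transition states side by side, and for this bond orders are Wiberg bond orders in the IAO basis, at B3LYP-D3(BJ)/def2-SVP. We take C9-C1 at the carbon that carries the group, then N7-C8, then the mean of the two and how evenly they change. The two members are about the same in the mean share of their change in bond order that the two forming bonds have made, the share of its change in bond order that C9-C1 has made, the share of its change in bond order that N7-C8 has made and the synchronicity, all at the transition state.

And where on the path does each saddle point sit? The transition state is early in both members.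

Now the far end of the path, with the ring closed. The products are `O=S(=O)(c1ccccc1)[C@@H:9]1[CH:1]=[C:8](C(F)F)[N:7]=[N:3]1` and `FC(F)[C:8]1=[CH:1][C@@H:9](c2ccccc2)[N:3]=[N:7]1`, each with the group on C9 and the difluoromethyl group on C8. For this pair, the reaction energy in electronic energy between the separate, relaxed molecules of the two sides at ωB97M-V/def2-TZVP//B3LYP-D3(BJ)/def2-SVP in the gas phase for the phenylsulfonyl member, -58.6 kcal/mol, is lower than that for the phenyl member, -56.4 kcal/mol.

The board still has room for the barriers at the geometry's own level, and there the barrier in electronic energy above the separated molecules at B3LYP-D3(BJ)/def2-SVP in the gas phase for the phenyl member, 9.5 kcal/mol, is higher than that for the phenylsulfonyl member, 7.9 kcal/mol.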